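`[CH:9]#[N+:6][S-:5].C/[CH:4]=[N:7]/C`

Start with the bonds to be made, C9-C4 and S5-N7, and find their atoms in the drawing: `[CH:9]#[N+:6][S-:5].C/[CH:4]=[N:7]/C>>C[C@@H:4]1[CH:9]=[N:6][S:5][N:7]1C`. The step drawn here, read from left to right, is a 1,3-dipolar cycloaddition of a nitrile sulfide to an imine. This way round is one of two ways in which these two partners could add; calculation alone does not settle which way such partners take in an experiment. What do you have on the left? The nitrile sulfide `[CH:9]#[N+:6][S-:5]` is a chain of three heavy atoms: C9 carries one hydrogen and a triple bond to N6, N6 has the formal positive charge, and S5, at the end of the chain, has the formal negative charge. The imine `C/[CH:4]=[N:7]/C` has a double bond between C4 and N7; C4 carries a methyl group and a hydrogen, and N7 carries a methyl group. And on the right? The product `C[C@@H:4]1[CH:9]=[N:6][S:5][N:7]1C` is a neutral five-membered ring of two carbons, two nitrogens and one sulfur. Which bonds are gone? No pair of atoms comes apart: C9-N6 is a double bond on the product side, and C4-N7 drops to a single bond. C4 is drawn as a stereocentre, with C9, N7, its methyl group and its hydrogen around it. S5 now has two neighbours, N6 and N7. The energies are electronic, in the gas phase; both levels are run on one set of geometries, from B3LYP-D3(BJ)/def2-SVP; reaction energies are differences between the separate, relaxed molecules of the two sides. The reaction energy of this step is -29.3 kcal/mol at B3LYP-D3(BJ)/def2-SVP, -28.1 kcal/mol at B3LYP-D3(BJ)/def2-TZVP: the reaction energy shifts by +1.2 kcal/mol. Within the class, over 69 counted steps, the shift has its median at +5.1 kcal/mol; +3.6 kcal/mol to +6.6 kcal/mol holds eight of ten; this step is not among those counted; it lies under that span. Given a further step of the class, add 5.1 kcal/mol to its reaction energy at B3LYP-D3(BJ)/def2-SVP to estimate the one at B3LYP-D3(BJ)/def2-TZVP, usually to within 1.5 kcal/mol, that span's farthest reach from its median; what the margin covers is the shift's spread among the counted steps, not the error of either level. For this step the rule yields -29.3 kcal/mol plus 5.1 kcal/mol, that is -24.2 kcal/mol, where B3LYP-D3(BJ)/def2-TZVP gives -28.1 kcal/mol; the two values lie 3.9 kcal/mol apart, outside the margin.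

How often such an estimate holds was counted on some computed cases of the class; for further cases it may hold less often.

With the geometries unchanged, a better level, ωB97M-V/def2-TZVP, gives this step a reaction energy of -38.0 kcal/mol.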